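`O=[C:4]=[CH:7]Br.COc1ccccc1[CH:6]=[O:5]`

Both reactions start from one and the same aldehyde, `COc1ccccc1[CH:6]=[O:5]`, and both end in a four-membered ring. The reacting atoms are also the same: the aldehyde brings C6 and O5, the ketene brings C7 and C4, and two bonds form, C7-C6 and C4-O5, in the same step. What changes is one atom on the ketene: bromine in `O=[C:4]=[CH:7]Br`, fluorine in `O=[C:4]=[CH:7]F`. The halogen stands on C7 itself, an atom that takes part in a new bond. Before anything is claimed, two things have to be known. How high is the barrier with each halogen? And what does each transition state look like?

Unless something else is named, an energy here is an electronic energy at ωB97M-V/def2-TZVP on geometries from B3LYP-D3(BJ)/def2-SVP in the gas phase, and a barrier is counted from the separated molecules. In the calculation, from the fluoro member to the bromo member the barrier in electronic energy above the separated molecules at ωB97M-V/def2-TZVP//B3LYP-D3(BJ)/def2-SVP in the gas phase goes up by 6.6 kcal/mol, from 8.1 kcal/mol to 14.7 kcal/mol. Does that gap depend on the method used for the energies? The barrier in electronic energy above the separated molecules at B3LYP-D3(BJ)/def2-SVP in the gas phase for the bromo member, 8.0 kcal/mol, is higher than that for the fluoro member, 2.9 kcal/mol.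

A barrier alone gives only a height, and a careful reader wants to see the atoms. The charges are IAO charges and the bond orders are of Wiberg's kind, in the IAO basis, at B3LYP-D3(BJ)/def2-SVP. Start with the atom that carries the halogen: what charge sits on C7? At the saddle points, the charge on C7 at the transition state of the fluoro member, -0.06 e, is more positive than that at the transition state of the bromo member, -0.40 e. And at C6, the aldehyde carbon at the other end of that forming bond? The charge on C6 at the transition state of the fluoro member, 0.20 e, is more positive than that at the transition state of the bromo member, 0.17 e.

Charges leave open how far the bonds have come. How far have the two forming bonds got? The mean share of their change in bond order that the two forming bonds have made at the transition state of the fluoro member, 28%, is smaller than that at the transition state of the bromo member, 41%. Where does that place each transition state on the path? The transition state of the fluoro member is early, and the transition state of the bromo member is central. Which of the two bonds is further along in each member? At the transition state of the fluoro member, C4-O5 is further along than C7-C6, and C4-O5 is further along than C7-C6 at the transition state of the bromo member. How evenly do the two bonds change? The synchronicity at the transition state of the fluoro member, 0.53, and that at the transition state of the bromo member, 0.54, are about the same. And where does the step end? For the finished ring, the reaction energy in electronic energy between the separate, relaxed molecules of the two sides at ωB97M-V/def2-TZVP//B3LYP-D3(BJ)/def2-SVP in the gas phase for the bromo member, -35.8 kcal/mol, is higher than that for the fluoro member, -43.9 kcal/mol.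

The two atoms of C4-O5 are still to be checked. O5 carries -0.33 e on O5 at the transition state of the fluoro member against -0.31 e on O5 at the transition state of the bromo member. C4 is bonded to C7 and bears no halogen of its own. What charge sits on it? The charge on C4 at the transition state of the bromo member, 0.44 e, is more positive than that at the transition state of the fluoro member, 0.39 e.

Does the barrier go along with the charge on C4 at the transition state? In this pair the lower barrier in electronic energy above the separated molecules at ωB97M-V/def2-TZVP//B3LYP-D3(BJ)/def2-SVP in the gas phase goes with the less positive charge on C4 at the transition state.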